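Which bonds have to be broken, and which made, in `O=[c:3]1[o:5][c:6](-c2ccc(-c3ccccn3)s2)[n:7][s:4]1>>O=[C:3]=[O:5].c1ccc(-c2ccc([C:6]#[N+:7][S-:4])s2)nc1`? Read the labels around the ring and you have your answer: C6-O5 breaks, and S4-C3 breaks. Those are the two bonds that go. Does any bond form between atoms that stood apart? None does. The other changes lie between atoms that are joined already: C3-O5 rises to a double bond, and C6 and N7 end up joined by the triple bond drawn in the product. The step drawn here, read from left to right, is a loss of carbon dioxide from a 1,3,4-oxathiazol-2-one to a nitrile sulfide.

Now take the molecules one at a time, beginning on the left. The reactant, `O=[c:3]1[o:5][c:6](-c2ccc(-c3ccccn3)s2)[n:7][s:4]1`, is a five-membered ring of C3, O5, C6, N7 and S4. Walk around it and note the neighbours. C3 stands between O5 and S4, and it carries a carbonyl oxygen outside the ring. C6 stands between O5 and N7. N7 has C6 and S4 as its neighbours, and it bears no group of its own. Neither S4 nor O5 bears one either.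

What, then, sits on the ring? You find one substituent, and it stands on C6: a thiophene ring, joined through a carbon next to its sulfur atom. The carbon on the other side of that sulfur atom carries a pyridine ring, joined through the carbon next to the pyridine nitrogen. This chain of two rings is drawn alike on both sides of the arrow.

And on the right? One ring has become two molecules. The first is `O=[C:3]=[O:5]`, carbon dioxide, in which C3 holds O5 and the former carbonyl oxygen, each by a double bond. The second is `[S-:4][N+:7]#[C:6]c1ccc(-c2ccccn2)s1`, the nitrile sulfide, an open chain of C6, N7 and S4. C6 still carries the thiophene ring, N7 bears a formal positive charge, and S4, at the end of the chain, bears a formal negative charge. A bond's progress is the share made of its change in Wiberg bond order from end to end of the path; the energies, electronic, in the gas phase, at B3LYP-D3(BJ)/def2-SVP, count from the minimum at the reactant end of the path. 33.9 kcal/mol is the barrier, +7.6 kcal/mol the reaction energy. At the saddle point C6-O5 measures 2.04 Å (bond order 0.27) and S4-C3 measures 2.20 Å (bond order 0.52). On the mean the two breaking bonds have come 62% of their way at the saddle point; the 144 steps of its class computed alike show a median of 62%, eight of ten between 61% and 62%: this step lies at the upper edge of that span, within a point of its end. Up to a reaction energy of +8.4 kcal/mol, their median, these steps make up the less uphill half, with saddle points at a median of 62%; the other half at 62%: within a point of each other: in this class the two halves do not part; this step is of the less uphill half. The 116 classes computed alike, cut in three by their median reaction energies: in the most downhill third (-107.7 kcal/mol to -31.9 kcal/mol) the classes' saddle points lie at a median of 27%, in the middle third at 40%, in the third at the uphill end (-6.0 kcal/mol to +37.8 kcal/mol) at 51%; this step's class, at +8.4 kcal/mol, is of the last third; for related steps textbooks know this direction, the more downhill the earlier the saddle point, as the Hammond postulate. In 100 of every 100 steps of this step's class the bond that stands in C6-O5's place is further along at the saddle point than the one in S4-C3's, in 0 the other way round; in 0 the two are level or no call can be made; in this step C6-O5 is the further along. In this step's class the bonds have come within one point of the class's median in eight of ten or more of the steps: so much to allow for on a next step of the class. On the same geometries the more reliable ωB97M-V/def2-TZVP gives this step a barrier of 42.2 kcal/mol and a reaction energy of +17.8 kcal/mol. At ωB97M-V/def2-TZVP the median reaction energy for this step's class would be about +17 kcal/mol in place of +8.4 kcal/mol.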